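Take the structures as drawn, class, and start with what sits on the reacting atoms. In `C[S:2]Cc1ccc(Cl)cc1.N#C[CH2:1][Br:8]>>C[S@+:2](Cc1ccc(Cl)cc1)[CH2:1]C#N.[Br-:8]`, you see sulfur S2 carrying a methyl group and a benzyl group with a chlorine at the para position of its ring. Carbon C1 is a methylene carbon that carries a cyano group and Br8. On the right, S2 bears a positive formal charge and Br8 stands alone as a bromide anion. What must change? S2-C1 forms and C1-Br8 breaks, and no other bond changes. As drawn, from left to right, this step is a bimolecular alkylation of a sulfide by an alkyl halide to a sulfonium salt.

What might you expect from the drawing alone? Here is how a forecaster reasoned from these structures. The forecaster reasoned that S2 should attack C1 from the side opposite Br8. It reasoned that the sulfur would be a soft, moderately good nucleophile. It argued that the cyano group should activate C1 for that attack and that bromide should be a good leaving group. The forecaster judged that the two bond changes would run essentially together. The forecaster expected the transition state near the midpoint of the substitution. It pictured one concerted stage with a single saddle point and no intermediate. The forecaster inferred a barrier height from the neutral sulfide and the activated carbon.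

Now you walk the path with the calculation in hand. Unless something else is named, an energy here is an electronic energy at B3LYP-D3(BJ)/ma-def2-SVP (with p functions on hydrogen) in a conductor-like polarizable continuum model of acetonitrile, and a barrier is counted from the complex of the two partners; the geometries were optimised in that medium too. The bond orders are of Wiberg's kind, in the IAO basis. The blind forecast that the path would run in one stage holds: the path runs in one stage.

Where does the transition state lie? The transition state comes at 49% of the stretch of the path in which the bonds change. Now put your eye on S2, C1 and Br8. 51% into the stretch of the path in which the bonds change, the electronic energy at B3LYP-D3(BJ)/ma-def2-SVP (with p functions on hydrogen) in a conductor-like polarizable continuum model of acetonitrile stands at 13.7 kcal/mol above the complex of the two partners; S2-C1 is 2.44 Å long (bond order 0.41), C1-Br8 is 2.53 Å long (0.41). As for the place of the saddle point, the blind forecast that the transition state would be central holds: the two forming and breaking bonds have made 48% of their change in bond order at the transition state, on average: by that measure (under 40% early, over 60% late) it is central; where it lies on the way, in per cent of the stretch, is another measure.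

Each of the two bonds has its own mark on the stretch. S2-C1 is half changed at 56% of the stretch of the path in which the bonds change; C1-Br8 is half changed at 44% of that stretch. The blind forecast that the two bonds would change together along the path has the numbers leaning against it: they put C1-Br8 ahead, though not by enough on every measure for a firm call.

How high is the climb? The calculation gives a barrier in electronic energy above the complex of the two partners at ωB97M-V/def2-TZVP//B3LYP-D3(BJ)/ma-def2-SVP (with p functions on hydrogen) in a conductor-like polarizable continuum model of acetonitrile that comes to 22.0 kcal/mol. The path itself carries a barrier in electronic energy above the complex of the two partners at B3LYP-D3(BJ)/ma-def2-SVP (with p functions on hydrogen) in a conductor-like polarizable continuum model of acetonitrile that comes to 13.7 kcal/mol. The blind forecast of 15.0 kcal/mol for the barrier in electronic energy above the complex of the two partners at B3LYP-D3(BJ)/ma-def2-SVP (with p functions on hydrogen) in a conductor-like polarizable continuum model of acetonitrile was 1.3 kcal/mol too high, which counts as a hit.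

Now go over the summit and look at S2-C1 and C1-Br8 once more. 97% into the stretch of the path in which the bonds change, the electronic energy at B3LYP-D3(BJ)/ma-def2-SVP (with p functions on hydrogen) in a conductor-like polarizable continuum model of acetonitrile stands at 0.6 kcal/mol above the complex of the two partners; S2-C1 is 1.96 Å long (bond order 0.86), C1-Br8 is 2.97 Å long (0.06). At 97% of that stretch the path is not yet at its end: the energy there lies 7.8 kcal/mol above the minimum at the product end of the path. The step carries a reaction energy in electronic energy between the minima at the two ends of the path at B3LYP-D3(BJ)/ma-def2-SVP (with p functions on hydrogen) in a conductor-like polarizable continuum model of acetonitrile that comes to -7.2 kcal/mol.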